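`CN(C)C(=O)[C@H:5]1[CH2:4][C:3](=O)[O:7]1>>CN(C)C(=O)[CH:5]=[O:7].O=[C:3]=[CH2:4]`

`CCC[C@H:5]1[CH2:4][C:3](=O)[O:7]1>>CCC[CH:5]=[O:7].O=[C:3]=[CH2:4]`

One class holds both reactions shown: taken from left to right as drawn, either one is a [2+2] cycloreversion of a beta-lactone to a ketene and a carbonyl compound.

One change separates the two structures: the group on C5 is dimethylcarbamoyl in the dimethylcarbamoyl member and propyl in the propyl member. Left-hand side, both members: one molecule, built on a four-membered ring. The ring atoms, in order round it, are C3, C4, C5 and O7, with a carbonyl oxygen on C3 outside the ring. Right-hand side, both members: two molecules. One is ketene, made of C3, C4 and that carbonyl oxygen. The other is an aldehyde, with C5 as its carbonyl carbon and O7 as its oxygen. Bond changes, for both members: C4-C5 breaks and O7-C3 breaks, which opens the ring. C5-O7 rises to a double bond, and C4-C3 rises to a double bond. No new pair of atoms ends up bonded. Now the changed group. On the left-hand side it sits directly on C5, a ring atom whose bonds change. On the right-hand side it sits directly on C5 again, now the aldehyde carbon, and ketene carries none of it. In the dimethylcarbamoyl member the atom attached to C5 is the group's carbonyl carbon, with the nitrogen and its two methyl groups beyond it. In the propyl member it is the methylene end of a three-carbon chain.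

Neither the kind of energy nor the medium changes: each number is an electronic reaction energy in the gas phase; at neither level is a structure relaxed again: reactants and products stand as optimised at B3LYP-D3(BJ)/def2-SVP; lower means more negative or less positive, and a lower member is named only where the two differ by more than 1.0 kcal/mol; a reaction energy is, for both members, the difference between the separate, relaxed molecules of the two sides, left-hand side subtracted from right-hand side.

The dimethylcarbamoyl member has a reaction energy of 33.2 kcal/mol at B3LYP-D3(BJ)/def2-SVP, the propyl member one of 30.9 kcal/mol: the propyl member is lower in reaction energy by 2.3 kcal/mol.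

The dimethylcarbamoyl member's reaction energy at ωB97M-V/def2-TZVP amounts to 34.7 kcal/mol, the propyl member's to 31.5 kcal/mol; the propyl member's reaction energy is the lower of the two, by 3.2 kcal/mol.

Run the propyl member's reaction forwards and the dimethylcarbamoyl member's backwards, on paper: the energy of that exchange is the propyl member's reaction energy less the dimethylcarbamoyl member's.

Between B3LYP-D3(BJ)/def2-SVP and ωB97M-V/def2-TZVP the shifts in reaction energy are +1.5 kcal/mol for the dimethylcarbamoyl member, +0.6 kcal/mol for the propyl member; the difference was -2.3 kcal/mol and becomes -3.2 kcal/mol: a change of 0.9 kcal/mol.

For 170 pairs from 138 reactions of the class, this change of level shifts a reaction energy by 1.0 kcal/mol and the difference within a pair by 0.8 kcal/mol, median sizes; in eight pairs out of ten the difference changes by at most 1.4 kcal/mol; of 136 pairs with a lower member at B3LYP-D3(BJ)/def2-SVP, that member is still the lower at ωB97M-V/def2-TZVP in 126, the other one in none, and the call is too close in 10; this pair was itself counted.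

Given a further pair from this class, the difference at B3LYP-D3(BJ)/def2-SVP is kept as the estimate at ωB97M-V/def2-TZVP, with 1.4 kcal/mol either way covering eight cases out of ten; the ranking is kept in 126 of 136 ranked pairs; one reaction energy alone shifts by 1.0 kcal/mol in the median, more than the 0.8 kcal/mol of a difference but short of double; what is measured is the change of level, not the error of either level.

This pair: a change of 0.9 kcal/mol in the difference, within the 1.4 kcal/mol that covers eight pairs in ten; the propyl member stays the lower member, at B3LYP-D3(BJ)/def2-SVP and at ωB97M-V/def2-TZVP.

How often such an estimate holds was counted on some computed cases of the class; for further cases it may hold less often.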